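Which number is "the barrier" of this step, when one saddle point can be quoted in several ways?

Let us start with the drawing: `CC(=O)[C:5]#[N+:3][N-:2]C.C1CC1[N:8]=[CH2:1]>>CC(=O)[C:5]1=[N:3][N:2](C)[CH2:1][N:8]1C1CC1`. C5 carries an acetyl group and is triply bonded to N3, which holds the positive formal charge. N2 holds the negative formal charge and carries a methyl group. In the partner, N8 bears a cyclopropyl ring, and C1 is a methylene end, doubly bonded to N8. Two bonds form, C5-N8 and N2-C1, while C5-N3 drops to a double bond and N8-C1 drops to a single bond. The product holds a five-membered ring.

The step drawn here, read from left to right, is a 1,3-dipolar cycloaddition of a nitrile imine to an imine.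

Now your question splits into three. How high does the saddle point lie? How does that number move from one kind of energy to the next? And how does it depend on the starting point of the count?

Take the plainest convention: energies are given in electronic energy at ωB97M-V/def2-TZVP//B3LYP-D3(BJ)/def2-SVP in the gas phase, unless something else is named, and a barrier is counted from the separated molecules. The step has a barrier in electronic energy above the separated molecules at ωB97M-V/def2-TZVP//B3LYP-D3(BJ)/def2-SVP in the gas phase that comes to 5.7 kcal/mol. With zero-point energy, the step has a barrier in electronic energy with zero-point energy above the separated molecules at ωB97M-V/def2-TZVP//B3LYP-D3(BJ)/def2-SVP in the gas phase that comes to 6.8 kcal/mol. For enthalpy, the calculation has a barrier in enthalpy above the separated molecules at ωB97M-V/def2-TZVP//B3LYP-D3(BJ)/def2-SVP in the gas phase that comes to 6.4 kcal/mol. The free energy brings a barrier in free energy (harmonic, 1 atm) above the separated molecules at ωB97M-V/def2-TZVP//B3LYP-D3(BJ)/def2-SVP in the gas phase that comes to 19.1 kcal/mol.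

The low modes can also be treated differently. The treatment after Grimme gives each vibration an entropy between that of a harmonic oscillator and that of a free rotor, closer to the rotor the softer the vibration, while zero-point energy and enthalpy stay harmonic. That treatment brings a barrier in free energy (low modes after Grimme, 1 atm) above the separated molecules at ωB97M-V/def2-TZVP//B3LYP-D3(BJ)/def2-SVP in the gas phase that comes to 20.0 kcal/mol.

The standard state is the remaining choice. The harmonic treatment then brings a barrier in free energy (harmonic, 1 M) above the separated molecules at ωB97M-V/def2-TZVP//B3LYP-D3(BJ)/def2-SVP in the gas phase that comes to 17.2 kcal/mol. The treatment after Grimme then brings a barrier in free energy (low modes after Grimme, 1 M) above the separated molecules at ωB97M-V/def2-TZVP//B3LYP-D3(BJ)/def2-SVP in the gas phase that comes to 18.1 kcal/mol.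

Where does the count begin? The two partners also form a complex, a minimum of its own at the reactant end of the path. Counted from the complex of the two partners the barrier in electronic energy at B3LYP-D3(BJ)/def2-SVP in the gas phase is 5.5 kcal/mol higher than counted from the separated molecules. The depth of the complex is no sharp number here: in a double-zeta basis close partners borrow each other's basis functions, and that lowers both the complex and the transition state by a few kcal/mol against the separated molecules.

Let us now stay with the complex as the zero. Counted from there, the step has a barrier in electronic energy above the complex of the two partners at ωB97M-V/def2-TZVP//B3LYP-D3(BJ)/def2-SVP in the gas phase that comes to 8.4 kcal/mol. In free energy, the same saddle point stands at a barrier in free energy (harmonic, 1 atm) above the complex of the two partners at ωB97M-V/def2-TZVP//B3LYP-D3(BJ)/def2-SVP in the gas phase that comes to 11.6 kcal/mol.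

Where does the step lead? The step has a reaction energy of -55.3 kcal/mol in electronic energy between the minima at the two ends of the path at ωB97M-V/def2-TZVP//B3LYP-D3(BJ)/def2-SVP in the gas phase. It also has a reaction energy of -49.0 kcal/mol in electronic energy between the minima at the two ends of the path at B3LYP-D3(BJ)/def2-SVP in the gas phase.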